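Read as drawn, the step `CC[C:4]#[N+:9][N-:8]C.CC[C:3](C)=[CH2:1]>>CC[C:4]1=[N:9][N:8](C)[CH2:1][C@:3]1(C)CC` places an ethyl group on C4 and a methyl group on N8 of the one partner, and a methyl group and an ethyl group on C3 of the other partner, whose C1 is a methylene end. Between C4 and N8 stands N9, which carries no group; N9 bears the formal positive charge and N8 the formal negative charge. Two bonds form, C4-C3 and N8-C1. C3-C1 drops to a single bond, and C4-N9 is drawn triple on the left side and double on the right side. As drawn, from left to right, this step is a 1,3-dipolar cycloaddition of a nitrile imine to an alkene.

At the saddle point the reacting atoms form a ring of five atoms: C4, N9, N8, C1 and C3. That saddle point and the minima on both sides were optimised at B3LYP-D3(BJ)/def2-SVP in the gas phase, and every other level in this discussion is a single point on those geometries. The questions that remain open are narrow ones, and they concern this one saddle point and these levels alone. What does each further level do to the barrier, in which direction and by how much? How high is the barrier at each level?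

In what follows, energies are given in electronic energy at B3LYP-D3(BJ)/def2-SVP in the gas phase, unless something else is named, and a barrier is counted from the separated molecules. Begin with the level that keeps the name of the functional and changes the basis set: from B3LYP-D3(BJ)/def2-SVP to B3LYP-D3(BJ)/def2-TZVP//B3LYP-D3(BJ)/def2-SVP the barrier, counted from the separated molecules, rises by 2.9 kcal/mol; both barriers are in electronic energy in the gas phase. Next comes a level with another functional on the same basis set: from B3LYP-D3(BJ)/def2-SVP to ωB97X-D/def2-SVP//B3LYP-D3(BJ)/def2-SVP the barrier, counted from the separated molecules, rises by 2.5 kcal/mol; both barriers are in electronic energy in the gas phase. The third level differs in functional and basis set alike: from B3LYP-D3(BJ)/def2-SVP to M06-2X/6-311+G(d,p)//B3LYP-D3(BJ)/def2-SVP the barrier, counted from the separated molecules, rises by 3.2 kcal/mol; both barriers are in electronic energy in the gas phase.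

Those are the shifts; the barriers themselves can now be set down in the same order. The optimised saddle point carries a barrier of 5.3 kcal/mol at B3LYP-D3(BJ)/def2-SVP in the gas phase, in electronic energy, above the separated molecules. The first single point gives a barrier of 8.2 kcal/mol at B3LYP-D3(BJ)/def2-TZVP//B3LYP-D3(BJ)/def2-SVP in the gas phase, in electronic energy, above the separated molecules. For the second, the calculation has a barrier of 7.8 kcal/mol at ωB97X-D/def2-SVP//B3LYP-D3(BJ)/def2-SVP in the gas phase, in electronic energy, above the separated molecules. The third yields a barrier of 8.5 kcal/mol at M06-2X/6-311+G(d,p)//B3LYP-D3(BJ)/def2-SVP in the gas phase, in electronic energy, above the separated molecules.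

What of the two ends of the step, the minima on either side? The optimised minima carry a -64.2 kcal/mol reaction energy at B3LYP-D3(BJ)/def2-SVP in the gas phase, in electronic energy, between the separate, relaxed molecules of the two sides. The first single point gives a -56.5 kcal/mol reaction energy at B3LYP-D3(BJ)/def2-TZVP//B3LYP-D3(BJ)/def2-SVP in the gas phase, in electronic energy, between the separate, relaxed molecules of the two sides. For the second, the computed figure is a -73.8 kcal/mol reaction energy at ωB97X-D/def2-SVP//B3LYP-D3(BJ)/def2-SVP in the gas phase, in electronic energy, between the separate, relaxed molecules of the two sides. The third yields a -69.1 kcal/mol reaction energy at M06-2X/6-311+G(d,p)//B3LYP-D3(BJ)/def2-SVP in the gas phase, in electronic energy, between the separate, relaxed molecules of the two sides.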